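Which bonds have to be made and which broken, and between which atoms? You read them off the reaction as drawn: `CC(=O)O[C@H:7]1[CH:9]=[CH:5][CH2:1][S:4]1(=O)=O>>CC(=O)O/[CH:7]=[CH:9]\[CH:5]=[CH2:1].O=[S:4]=O`. As drawn, from left to right, this step is a cheletropic loss of sulfur dioxide from a 3-sulfolene to a diene.

What is the reactant? It is a five-membered ring of S4, C7, C9, C5 and C1. S4 is joined to C7 and to C1 and carries two oxygen atoms, which makes it a sulfone, and C9 and C5 share the one carbon-carbon double bond of the ring. What sits at the two carbons bound to sulfur? C1 is a plain methylene with two hydrogens. C7 carries one hydrogen and an acetoxy group, attached through its ester oxygen, and it is the stereocentre of the ring as drawn. So the two carbons on sulfur differ: one bears a substituent, the other none.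

Now the bonds. C7-S4 breaks and C1-S4 breaks, and you can see that no bond forms between atoms that stood apart in the reactant. The other changes lie in the carbon chain: C7-C9 rises to a double bond, C5-C1 rises to a double bond, and C9-C5 drops to a single bond.

What do you have at the end? S4 leaves with its two oxygen atoms as sulfur dioxide, `O=S=O`. The ring is gone, and the four carbons form the open diene `[CH2:1]=[CH:5]/[CH:9]=[CH:7]\OC(C)=O`, with the acetoxy group on C7 and a terminal methylene at C1. The new C7-C9 double bond is drawn cis, with the acetoxy oxygen and C5 on the same side.

Barriers from the reactant at its lowest located minimum, in electronic energy, in the gas phase, on geometries optimised at B3LYP-D3(BJ)/def2-SVP. The barrier of this step: 16.7 kcal/mol at B3LYP-D3(BJ)/def2-SVP; 22.8 kcal/mol at B3LYP-D3(BJ)/def2-TZVP; the move, +6.1 kcal/mol. The class's own record, 477 steps computed alike: a median move of +5.2 kcal/mol, eight of ten from +3.7 kcal/mol to +6.3 kcal/mol: this step lies inside that span. Add the class's median to a barrier at B3LYP-D3(BJ)/def2-SVP: in eight of ten or more of these steps the sum lay within 1.5 kcal/mol of the barrier at B3LYP-D3(BJ)/def2-TZVP; on a next step of the class allow for as much. For this step too the sum came within the allowance: 21.9 kcal/mol, 0.9 kcal/mol from its barrier at B3LYP-D3(BJ)/def2-TZVP. This step's barrier is better taken from ωB97M-V/def2-TZVP, which on the same geometries gives 31.3 kcal/mol.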